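`[c:6]1([n:7]c2c(cc(C(=O)N)cc2)s1)[NH:2][C:8](=[O:3])[c:5]1csc([n:1]1)N/C(N)=N/[H]`

Next to the bond in question sit a thiazole ring on the carbonyl side, joined through C5, and a benzothiazole on the nitrogen side, joined through C6, with H2 as the other group on N2. Further out, the thiazole carries a guanidine on the carbon between its sulfur and N1, and the benzene half of the bicycle carries a primary amide. Here is the drawing:

`[c:6]1([n:7]c2c(cc(C(=O)N)cc2)s1)[NH:2][C:8](=[O:3])[c:5]1csc([n:1]1)N/C(N)=N/[H]`

The moving part is C8-N2, with O3 on C8. The motion is a rotation about the carbon-nitrogen bond of an N-aryl amide. All the numbers further down trace to the same place. Both energies and geometries were obtained with OrbMol v2, a neural network potential. The forecast came first, though, made blind from the drawing.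

The forecaster, with only the drawing and the motion in hand, took the start for the ordinary trans secondary amide, with C6 on the oxygen side and H2 pointing at the thiazole for a weak contact with N1. The benzothiazole could also turn its sulfur toward O3, an attractive contact that kept N7 away from the oxygen's lone pairs, and this flat, locked form looked clearly lowest. At the end, with H2 beside O3 and the bicycle pushed against the thiazole, both contacts were gone and some twisting seemed needed to ease the crowding, though a sulfur contact with N1 or a flipped thiazole might win a little back. The barrier, in this reading, came from breaking the amide resonance. The electron-poor benzothiazole already drew on the nitrogen lone pair, which cut the intrinsic cost below that of an alkyl amide, while the contacts lost from the start added to the climb. At the saddle point the forecaster pictured the nitrogen lone pair out of overlap with the carbonyl, C8-N2 stretched toward a single bond, and N2 somewhat pyramidal.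

Now the calculation. Numbers mean gas-phase electronic energy, measured from the first minimum, except where stated. How much does the turn cost from the start? The climb comes to a 13.5 kcal/mol barrier in electronic energy, alongside a barrier of 13.2 kcal/mol in free energy at 298 K, low modes treated after Grimme. The barrier rests on one initial conformer. Verdict on the forecast: the guess for the barrier in electronic energy, 16.0 kcal/mol, turned out 2.5 kcal/mol too high. That leaves 8.1 kcal/mol in electronic energy for the reverse step. Counted from the start, the final form is 5.4 kcal/mol higher in electronic energy. In free energy at 298 K, the end minus the start is 5.0 kcal/mol. Next verdict: for end minus start in electronic energy the forecast came to 6.5 kcal/mol, 1.1 kcal/mol too high. The potential aims to copy ωB97M-V in def2-TZVPD.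

What does the bond itself do on the way up? At the transition state C8-N2 reads 1.46 Å; it is 1.38 Å at the start and 1.39 Å at the end. Last verdict: the guess for the axis at the saddle point, 1.44 Å, proved 0.02 Å too short. At the start C8-O3 is 1.21 Å, at the transition state 1.20 Å, at the end 1.21 Å. The total of the bond angles around N2 goes from 360° at the start to about 345° at the transition state and to 356° at the end.

Now the bookkeeping of the turn. C6 and H2 trade places: C6 is on the side of O3 at the start, H2 at the end. A pair of torsions track the swap. The dihedral angle O3-C8-N2-H2 reads 72° at the saddle point, against about 175° at the start and about 5° at the end. The torsion O3-C8-N2-C6 reads -63° in the transition state, against about -5° at the start and about -150° at the end. At the transition state both groups on N2 lean toward O3, one on each face of the carbonyl plane.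

The motion reaches beyond C8 and N2. The group joined through C5-C8 turns as well, and the tilt about C5-C8, counted from flat, reads about 5° at the saddle, against about 25° at the start and about 50° at the end. The benzothiazole takes part too: the departure from flat about N2-C6 is about 0° at the start, about 30° at the saddle and about 10° at the end. One loose end remains for these notes. Just one of the two paths over the top was calculated.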